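`C[Si](C)(C)O[C@@H]1C[C@H:7]2[CH:2]=[CH:3][C@@H:1]1[C:8](=O)[O:5]2`

I look for the bonds that have to break, and I find two, C1-C8 and C7-O5, in this step: `C[Si](C)(C)O[C@@H]1C[C@H:7]2[CH:2]=[CH:3][C@@H:1]1[C:8](=O)[O:5]2>>O=[C:8]=[O:5].C[Si](C)(C)O[C@@H]1C[CH:7]=[CH:2][CH:3]=[CH:1]1`. As drawn, from left to right, this step is a retro-Diels-Alder loss of carbon dioxide from the bicyclic adduct of a 2-pyrone and an alkene.

I read the reactant ring by ring. C1, C3, C2 and C7 lie in a six-membered carbocycle, closed by a methylene carbon and by the carbon that carries the trimethylsilyl ether oxygen. The silyl ether carbon sits next to C1. The methylene carbon sits next to C7. C8 and O5 span C1 and C7, and C8 also carries the carbonyl oxygen. That bridge is a cyclic ester.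

Now I write the changes down one at a time. C1-C8 breaks. C7-O5 breaks. C3-C2 drops to a single bond. C1-C3 rises to a double bond. C2-C7 rises to a double bond. O5-C8 rises to a double bond. C8 and O5 leave in carbon dioxide, `O=C=O`. The carbocycle stays behind as the diene `C[Si](C)(C)O[C@H]1C=CC=CC1`, with the silyl ether carbon and the methylene carbon still in it. That much I can read from the drawing. The rest needs the calculation.

I fix my yardsticks now. The level is B3LYP-D3(BJ)/def2-SVP in the gas phase and the energies are given in electronic energy, unless something else is named; a barrier is counted from the minimum at the reactant end of the path. Bond orders are Wiberg bond orders in the IAO basis.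

On the climb I watch C7-O5 and C1-C8. 27% into the stretch of the path in which the bonds change, the electronic energy at B3LYP-D3(BJ)/def2-SVP in the gas phase stands at 23.4 kcal/mol above the minimum at the reactant end of the path; C1-C8 is 1.59 Å long (bond order 0.85), C7-O5 is 1.94 Å long (0.59).

How high is the pass? The calculation gives a barrier of 31.1 kcal/mol in electronic energy above the minimum at the reactant end of the path at B3LYP-D3(BJ)/def2-SVP in the gas phase. Beside it stands a barrier of 38.3 kcal/mol in electronic energy above the minimum at the reactant end of the path at ωB97M-V/def2-TZVP//B3LYP-D3(BJ)/def2-SVP in the gas phase.

Where does the transition state lie? The transition state lies at 51% of the stretch of the path in which the bonds change. How much of the change in bond order has been made there? The two breaking bonds have made 53% of their change in bond order at the transition state, on average: by that measure (under 40% early, over 60% late) it is central; where it lies on the way, in per cent of the stretch, is another measure. Which of the two breaking bonds has come further at that point? At the transition state, C7-O5 is further along than C1-C8.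

Do C7-O5 and C1-C8 change together or one after the other? Along the path C7-O5 changes before C1-C8. I pin that down bond by bond: C7-O5 is half changed at 38% of the stretch of the path in which the bonds change, and C1-C8 is half changed at 60% of that stretch. The path has a single stage.

I read C1-C8 and C7-O5 once more. 100% into the stretch of the path in which the bonds change, the electronic energy at B3LYP-D3(BJ)/def2-SVP in the gas phase stands at 9.4 kcal/mol above the minimum at the reactant end of the path; C1-C8 is 2.38 Å long (bond order 0.08), C7-O5 is 2.53 Å long (0.02). At 100% of that stretch the path is not yet at its end: the energy there lies 18.3 kcal/mol above the minimum at the product end of the path. The calculation closes with a reaction energy in electronic energy between the minima at the two ends of the path at B3LYP-D3(BJ)/def2-SVP in the gas phase that comes to -8.9 kcal/mol.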